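Read the groups off the drawing before anything else: `C[C:1](/[CH:3]=[C:8](/c1ccc(F)cc1)[CH:5]=[CH2:9])=[C:4]=O>>C[C:1]1=[CH:3][C:8](c2ccc(F)cc2)=[CH:5][CH2:9][C:4]1=O`. As drawn, from left to right, this step is a six-electron ring closure of a dienylketene to a cyclohexa-2,4-dienone. What sits at the reacting atoms? At one end of the chain stands the ketene: C4 carries the oxygen by a double bond, is doubly bonded to C1 as well, and holds no hydrogen. C1, right next to it, bears a methyl group and is joined by a single bond to C3. At the other end you find C9, a methylene end with two hydrogens, doubly bonded to C5. Between these ends lie C3 and C5, with one hydrogen each, and C8 between those two. C8 carries a fluorophenyl group, its fluorine para to the point of attachment. C3-C8 is drawn double and C8-C5 single. Which bond is new? C4-C9 forms. And the bonds already there? C4-C1 drops to a single bond, C3-C8 drops to a single bond, and C5-C9 drops to a single bond. C1-C3 rises to a double bond, and C8-C5 rises to a double bond. What comes out? The product `C[C:1]1=[CH:3][C:8](c2ccc(F)cc2)=[CH:5][CH2:9][C:4]1=O` is a six-membered carbocycle in which C4 is a ketone carbon between C1 and C9. One level serves throughout, B3LYP-D3(BJ)/def2-SVP, and the energies are electronic; barriers are heights above the minimum at the reactant end of the path; nothing was optimised in a solvent model: the gas-phase geometries are kept, and the energy in such a model is computed on them as they are. This step has a barrier of 6.4 kcal/mol in the gas phase and one of 6.1 kcal/mol in a conductor-like polarizable continuum model of toluene: a change of -0.3 kcal/mol. In the class as counted, 67 steps, the median of the shifts is -0.2 kcal/mol, and -0.3 kcal/mol to -0.1 kcal/mol is the span of eight in ten; this step belongs to those counted and lies at the lower edge of that span. If a further step of this class is in question, the class's rule gives that step's barrier in the conductor-like model of toluene as the one in the gas phase less 0.2 kcal/mol, plus or minus 0.1 kcal/mol (so far does the span reach from its median); the margin takes up the spread of the shift: how near a continuum model comes to a real solvent is another matter. Taking this step as the case, 6.4 kcal/mol less 0.2 kcal/mol is 6.2 kcal/mol; the barrier computed in the conductor-like model of toluene is 6.1 kcal/mol; the two lie 0.1 kcal/mol apart, inside the margin; had nothing been taken off, 0.3 kcal/mol would lie between the two.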